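In `C[C@@H](C1OCCO1)[CH:3]=[O+:4][BH-:5](C)C>>C[C@@H](C1OCCO1)[CH2:3][O:4][B:5](C)C` one bond has to be made, H5-C3, and one has to be broken, B5-H5. As drawn, from left to right, this step is a hydride shift from boron to carbon in the Lewis adduct of a borane and a carbonyl compound.

On the left, C3 is the carbonyl carbon, drawn double to O4, and O4 is bound to B5, which holds two methyl groups and H5. O4 carries the plus charge and B5 the minus charge. On the right, C3 holds the former H5, C3-O4 drops to a single bond, and both charges are gone, leaving a neutral boron with its two methyl groups on O4. The carbon next to C3 is a stereocentre bearing a methyl group and a five-membered ring with two oxygens, and the drawing changes nothing there.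

Those are the structures, and now come the questions I bring to any quoted barrier. How high is the climb for moving H5 from B5 to C3? Does that figure stay put when I change the kind of energy I quote? Where does the count start?

Before any figure, the ground rules: the level is ωB97M-V/def2-TZVP//B3LYP-D3(BJ)/def2-SVP in the gas phase and the energies are given in electronic energy, unless something else is named; a barrier is counted from the reactant at its lowest located minimum. For moving H5 from B5 to C3, the calculation finds a barrier in electronic energy above the reactant at its lowest located minimum at ωB97M-V/def2-TZVP//B3LYP-D3(BJ)/def2-SVP in the gas phase that comes to 13.4 kcal/mol.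

Bare electronic energy is where the walk through the kinds of energy starts. Zero-point energy is the next stop, and there the calculation has a barrier in electronic energy with zero-point energy above the reactant at its lowest located minimum at ωB97M-V/def2-TZVP//B3LYP-D3(BJ)/def2-SVP in the gas phase that comes to 12.5 kcal/mol. Enthalpy comes next, with a barrier in enthalpy above the reactant at its lowest located minimum at ωB97M-V/def2-TZVP//B3LYP-D3(BJ)/def2-SVP in the gas phase that comes to 12.2 kcal/mol. Free energy is the kind I plan with, and here it appears as a barrier in free energy (harmonic, 1 atm) above the reactant at its lowest located minimum at ωB97M-V/def2-TZVP//B3LYP-D3(BJ)/def2-SVP in the gas phase that comes to 12.9 kcal/mol. The low modes can be handled another way, and that version shows a barrier in free energy (low modes after Grimme, 1 atm) above the reactant at its lowest located minimum at ωB97M-V/def2-TZVP//B3LYP-D3(BJ)/def2-SVP in the gas phase that comes to 12.7 kcal/mol.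

One choice remains within free energy. The standard state is the agreed condition in which each species is taken to be present, and for a dissolved species it is a fixed concentration. Moving to that footing brings a barrier in free energy (harmonic, 1 M) above the reactant at its lowest located minimum at ωB97M-V/def2-TZVP//B3LYP-D3(BJ)/def2-SVP in the gas phase that comes to 12.9 kcal/mol. The matching low-mode version is a barrier in free energy (low modes after Grimme, 1 M) above the reactant at its lowest located minimum at ωB97M-V/def2-TZVP//B3LYP-D3(BJ)/def2-SVP in the gas phase that comes to 12.7 kcal/mol.

Every figure so far starts from the reactant at its lowest located minimum. The path itself has a minimum at its reactant end, and that is a starting point of its own. That count shows a barrier in electronic energy above the minimum at the reactant end of the path at ωB97M-V/def2-TZVP//B3LYP-D3(BJ)/def2-SVP in the gas phase that comes to 12.5 kcal/mol.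

What remains is where the step leads, which is to `CB(C)OC[C@@H](C)C1OCCO1`. The step has a -46.5 kcal/mol reaction energy in electronic energy between the minima at the two ends of the path at B3LYP-D3(BJ)/def2-SVP in the gas phase. It also has a -46.2 kcal/mol reaction energy in electronic energy between the minima at the two ends of the path at ωB97M-V/def2-TZVP//B3LYP-D3(BJ)/def2-SVP in the gas phase.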